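Here is the step as drawn: `C[C:7]#[N+:5][C-:3](c1ccccc1F)[CH:2]=[CH2:8]>>C[C:7]1=[N:5][C:3](c2ccccc2F)=[CH:2][CH2:8]1`. Start with what sits where. C3 carries the negative formal charge and holds three groups: an aryl ring with a fluorine on the carbon next to the point of attachment, the vinyl group made of C2 and C8, and N5. N5 carries the positive formal charge and is triple-bonded to C7, and C7 bears a methyl group. So the chain C7, N5, C3, C2, C8 runs from the carbon of the triple bond out to the terminal methylene of the vinyl group, five atoms in a row.

As drawn, from left to right, this step is a 1,5-electrocyclisation of a C-vinyl nitrile ylide.

The two ends of that chain are the atoms that join: C7-C8 forms, and it is the one new bond in the drawing. No bond breaks in the drawing, and every atom on the left is still there on the right. The product as drawn has a five-membered ring with one nitrogen in it, and it carries no formal charges. In the same step, C2-C8 drops to a single bond and C3-C2 rises to a double bond. C7-N5 is drawn triple on the left and double on the right. The aryl ring stays on C3 and the methyl group stays on C7. On the right, C8 is a ring methylene between C2 and C7.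

The drawing leaves the energy of all this open, and that is what a chemist planning around this species wants to see. Barriers are counted from the minimum at the reactant end of the path; unless something else is named they are given in electronic energy, in the gas phase, at B3LYP-D3(BJ)/def2-SVP. The bond orders are of Wiberg's kind, in the IAO basis. The atoms to watch are C7 and C8. 2% into the stretch of the path in which the bonds change, the electronic energy at B3LYP-D3(BJ)/def2-SVP in the gas phase stands at 7.1 kcal/mol above the minimum at the reactant end of the path; C7-C8 is 2.76 Å long (bond order 0.13).

The path runs in one stage. How high is the climb over the whole path? The climb comes to a barrier of 10.5 kcal/mol in electronic energy above the minimum at the reactant end of the path at B3LYP-D3(BJ)/def2-SVP in the gas phase. Beside it stands a barrier of 8.4 kcal/mol in electronic energy above the minimum at the reactant end of the path at ωB97M-V/def2-TZVP//B3LYP-D3(BJ)/def2-SVP in the gas phase.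

Where on the way does the transition state lie? The transition state comes at 31% of the stretch of the path in which the bonds change. How far has the bond change come there? Judged by how far the bond change has come at the transition state, 24% (under 40% early, over 60% late), the transition state is early; the per cent of the stretch says where it lies on the way, which is another measure. At what stage does C7-C8 get through its change? C7-C8 reaches half of its change at 51% of the stretch of the path in which the bonds change.

Now C7 and C8 once more. 73% into the stretch of the path in which the bonds change, the electronic energy at B3LYP-D3(BJ)/def2-SVP in the gas phase stands at 8.7 kcal/mol below the minimum at the reactant end of the path; C7-C8 is 1.96 Å long (bond order 0.79). The point at 73% of that stretch is not the path's end: its energy stands 36.3 kcal/mol above the minimum at the product end of the path. The calculation gives the step a -45.0 kcal/mol reaction energy in electronic energy between the minima at the two ends of the path at B3LYP-D3(BJ)/def2-SVP in the gas phase. With the geometries unchanged, a better level, ωB97M-V/def2-TZVP, gives this step a reaction energy of -53.9 kcal/mol.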